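We begin with what hangs on the reacting atoms of `C/[N+:5]([O-:4])=[CH:1]/c1cccc(Cl)c1`: C1 carries a hydrogen and an aryl ring with one chlorine, and N5 carries a methyl group and O4. In `C[C:8]#[C:9]CC#N` the triple bond joins C8, which bears a methyl group, to C9, which bears a cyanomethyl group. The drawing ends at `C[N:5]1[O:4][C:9](CC#N)=[C:8](C)[C@@H:1]1c1cccc(Cl)c1`. The bonds C1-C8 and O4-C9 form and close a ring of five atoms, C1-N5 drops to a single bond, and C8-C9 drops to a double bond.

The step drawn here, read from left to right, is a 1,3-dipolar cycloaddition of a nitrone to an alkyne.

What should we make of that from the drawing alone? The forecaster reasoned that the cyano group would pull only weakly from its place one carbon off the triple bond. It thought that conjugation with the aryl ring would damp the nitrone. It also thought that the methyl on C8 would hinder the approach to C1. The forecaster concluded that the step would be sluggish.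

The forecaster reasoned that the energy-rich triple bond would favour a downhill step. It argued that the weak nitrogen-oxygen single bond of the product would pay some of that back, and it thought that the nitrone's lost dipolar stabilisation would do the same.

Now we turn to the climb itself. The level is ωB97M-V/def2-TZVP//B3LYP-D3(BJ)/def2-SVP in the gas phase, the energies are given in electronic energy and a barrier is counted from the separated molecules, unless something else is named. The saddle point stands at a barrier of 14.2 kcal/mol in electronic energy above the separated molecules at ωB97M-V/def2-TZVP//B3LYP-D3(BJ)/def2-SVP in the gas phase. For the climb, the blind forecast of 25.0 kcal/mol for the barrier in electronic energy above the separated molecules at ωB97M-V/def2-TZVP//B3LYP-D3(BJ)/def2-SVP in the gas phase came out 10.8 kcal/mol too high.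

We go through the kinds of energy on this one saddle point. The next entry on the board is a barrier of 15.2 kcal/mol in electronic energy with zero-point energy above the separated molecules at ωB97M-V/def2-TZVP//B3LYP-D3(BJ)/def2-SVP in the gas phase. Enthalpy comes next, with a barrier of 14.7 kcal/mol in enthalpy above the separated molecules at ωB97M-V/def2-TZVP//B3LYP-D3(BJ)/def2-SVP in the gas phase. Free energy brings a barrier of 28.8 kcal/mol in free energy (harmonic, 1 atm) above the separated molecules at ωB97M-V/def2-TZVP//B3LYP-D3(BJ)/def2-SVP in the gas phase. Treating the low modes after Grimme, we write a barrier of 29.7 kcal/mol in free energy (low modes after Grimme, 1 atm) above the separated molecules at ωB97M-V/def2-TZVP//B3LYP-D3(BJ)/def2-SVP in the gas phase.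

The standard state of a free energy for dissolved molecules is the reference concentration, the same for every species, at which that free energy is counted.

On that footing we have a barrier of 26.9 kcal/mol in free energy (harmonic, 1 M) above the separated molecules at ωB97M-V/def2-TZVP//B3LYP-D3(BJ)/def2-SVP in the gas phase. With the low modes after Grimme, the board shows a barrier of 27.8 kcal/mol in free energy (low modes after Grimme, 1 M) above the separated molecules at ωB97M-V/def2-TZVP//B3LYP-D3(BJ)/def2-SVP in the gas phase.

We keep the geometries and change the level. One set of structures, the saddle point and the minima on both sides as optimised at B3LYP-D3(BJ)/def2-SVP, gives a barrier in electronic energy above the separated molecules in the gas phase of 9.9 kcal/mol at B3LYP-D3(BJ)/def2-SVP, 19.6 kcal/mol at B3LYP/6-31G(d), 13.5 kcal/mol at PBE0-D3(BJ)/def2-TZVP, 17.5 kcal/mol at ωB97X-D/def2-TZVP and 14.2 kcal/mol at ωB97M-V/def2-TZVP.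

Each level also gets its own difference beside it. Set against B3LYP-D3(BJ)/def2-SVP, B3LYP/6-31G(d)//B3LYP-D3(BJ)/def2-SVP raises the barrier, counted from the separated molecules, by 9.7 kcal/mol; both barriers are in electronic energy in the gas phase. The next line joins it: set against B3LYP-D3(BJ)/def2-SVP, PBE0-D3(BJ)/def2-TZVP//B3LYP-D3(BJ)/def2-SVP raises the barrier, counted from the separated molecules, by 3.6 kcal/mol; both barriers are in electronic energy in the gas phase. The line after that completes the column: set against B3LYP-D3(BJ)/def2-SVP, ωB97X-D/def2-TZVP//B3LYP-D3(BJ)/def2-SVP raises the barrier, counted from the separated molecules, by 7.6 kcal/mol; both barriers are in electronic energy in the gas phase.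

Continuum media come last. Going from the gas phase to a conductor-like polarizable continuum model of toluene at B3LYP-D3(BJ)/def2-SVP, in electronic energy, raises the barrier, counted from the separated molecules, by 2.3 kcal/mol. Beside it we put a second entry: going from the gas phase to the SMD (solvation model based on density) continuum model of toluene at B3LYP-D3(BJ)/def2-SVP, in electronic energy, raises the barrier, counted from the separated molecules, by 3.5 kcal/mol. A third entry joins them: going from the gas phase to a conductor-like polarizable continuum model of acetonitrile at B3LYP-D3(BJ)/def2-SVP, in electronic energy, raises the barrier, counted from the separated molecules, by 4.4 kcal/mol. The fourth completes the set: going from the gas phase to the SMD (solvation model based on density) continuum model of acetonitrile at B3LYP-D3(BJ)/def2-SVP, in electronic energy, raises the barrier, counted from the separated molecules, by 4.9 kcal/mol.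

Now we follow the step to where it leads. We find a reaction energy that comes to -47.6 kcal/mol in electronic energy between the separate, relaxed molecules of the two sides at ωB97M-V/def2-TZVP//B3LYP-D3(BJ)/def2-SVP in the gas phase. The blind forecast of -36.0 kcal/mol for the reaction energy in electronic energy between the separate, relaxed molecules of the two sides at ωB97M-V/def2-TZVP//B3LYP-D3(BJ)/def2-SVP in the gas phase came out 11.6 kcal/mol too high. We also note a reaction energy that comes to -36.9 kcal/mol in electronic energy between the minima at the two ends of the path at ωB97M-V/def2-TZVP//B3LYP-D3(BJ)/def2-SVP in the gas phase. The calculation adds a reaction energy that comes to -29.9 kcal/mol in electronic energy between the minima at the two ends of the path at B3LYP-D3(BJ)/def2-SVP in the gas phase.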